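Which of the two new bonds in this step is the shorter at the saddle point? The reaction as drawn is `[C@H]1([C@H](CO[C@@H]2O[C@H]([C@H]([C@H](O)[C@@H]2O)O)CO)O[C@H]([C@@H](O)[C@H]1O)O[C@H]([C:8]#[CH:2])c1ccccc1)O.c1cc(F)ccc1C[N:4]=[N+:9]=[N-:1]>>[C@H]1(O[C@@H](CO)[C@H]([C@@H]([C@@H]1O)O)O)OC[C@@H]1O[C@H]([C@H]([C@H]([C@@H]1O)O)O)O[C@H]([c:8]1[n:1][n:9][n:4](Cc2ccc(cc2)F)[cH:2]1)c1ccccc1`. Read left to right, the step is a cycloaddition of an azide to a terminal alkyne that gives the 1,4-triazole.

In the substrate, C2 and C8 are the two carbons of a triple bond. C2 carries a hydrogen atom. C8 carries a carbon that bears a phenyl ring and an oxygen atom, and through this oxygen hang two linked sugar rings with their hydroxyl groups. In the fluorobenzyl azide, N4, N9 and N1 make up a chain of three nitrogen atoms. N4 bears the methylene group of the fluorobenzyl unit, N1 is the terminal atom and carries no substituent, and formal charges stand on N9 and N1, with each reactant neutral overall. Comparing the two sides of the drawing, C2-N4 forms and C8-N1 forms. No atom leaves either molecule. The product holds a new five-membered ring.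

Several questions stand open. Do the two new bonds have equal lengths at the transition state? How much multiple bonding remains there in the alkyne and in the azide chain? How high is the barrier, and where does the product side lie? OrbMol v2 (a neural network potential) provided both geometries and energies. The potential mimics ωB97M-V/def2-TZVPD. Geometries and energies both carry a correction from a small network taught on related steps at the potential's target DFT level.

The lengths come first. C2-N4 in the transition structure, 2.13 Å, is shorter than C8-N1, 2.17 Å. Here, charges and Wiberg bond orders were computed with GFN2-xTB. The new bonds show a C2-N4 bond order of 0.26 in the transition structure and a C8-N1 bond order of 0.26. The alkyne carbons have a C2-C8 bond order of 2.59. The azide chain has an N4-N9 bond order of 1.48 and an N9-N1 bond order of 2.08. The finished ring has C2-N4 of length 1.35 Å at the end of the path and C8-N1 at 1.36 Å at the product end of the path.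

Now the energies. Throughout, values are gas-phase electronic energy, measured from the separate molecules. The step has a 16.2 kcal/mol barrier. On the product side the computation shows a reaction energy of -80.4 kcal/mol between the isolated, relaxed molecules of both sides. The path was followed from a single starting conformer.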